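`O=[C:2]=[CH:7]C(F)(F)F.Fc1cc(F)cc([CH:4]=[O:6])c1>>O=[C:2]1[C@H:7](C(F)(F)F)[C@@H:4](c2cc(F)cc(F)c2)[O:6]1`

`O=[C:2]=[CH:7]F.Fc1cc(F)cc([CH:4]=[O:6])c1>>O=[C:2]1[C@@H:7](F)[C@H:4](c2cc(F)cc(F)c2)[O:6]1`

As drawn, from left to right, either reaction is a [2+2] cycloaddition of a ketene with a carbonyl compound to a beta-lactone.

The single change between the two structures is the group on C7: a trifluoromethyl group, bound through its carbon, in the trifluoromethyl member, and a fluorine atom in the fluoro member. That group stands directly on a reacting atom, as C7 gains a bond in the reaction. Each member starts from a ketene, in which C2 carries the terminal oxygen and is doubly bound to C7, while C7 carries one hydrogen beside the varied group. The second molecule is the same in both members: an aldehyde in which C4 is doubly bound to O6 and carries one hydrogen and a benzene ring. That ring bears two fluorine atoms, each meta to the carbon that holds C4. Two bonds form: C7-C4 joins a ketene carbon to the aldehyde carbon, and C2-O6 joins the other ketene carbon to the aldehyde oxygen. C7-C2 drops to a single bond, and C4-O6 drops to a single bond. The terminal oxygen stays on C2 as a carbonyl oxygen. Each product is a beta-lactone, whose four-membered ring consists of three carbon atoms and one oxygen atom. The ring runs through C2, C7, C4 and O6. In each product C7 bears the varied group and one hydrogen, and C4 bears the difluorophenyl ring and one hydrogen; both atoms are stereocentres, drawn with a defined configuration.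

Either member's barrier starts from the separated molecules; no lower barrier is named where the two lie within 1.0 kcal/mol; the geometries come from B3LYP-D3(BJ)/def2-SVP for both kinds of energy, the harmonic frequencies from the same level; the level and the medium stay the same throughout: B3LYP-D3(BJ)/def2-SVP, in the gas phase; the free energies are for 298.15 K, each molecule taken as an ideal gas at 1 atm; at the saddle point the two molecules move as one: of two molecules' translation and rotation only one molecule's is left, and the free energy counts that loss where the electronic energy does not. The barriers in electronic energy are 17.2 kcal/mol for the trifluoromethyl member and 5.9 kcal/mol for the fluoro member: the fluoro member has the lower one, by 11.3 kcal/mol. The trifluoromethyl member comes to a barrier of 31.4 kcal/mol in free energy, the fluoro member to one of 19.3 kcal/mol; between the two lies a gap of 12.1 kcal/mol, the fluoro member being the lower. Between electronic energy and free energy the two barriers move by +14.2 kcal/mol (the trifluoromethyl member) and +13.4 kcal/mol (the fluoro member): the gap (the fluoro member's barrier less the trifluoromethyl member's) goes from -11.3 kcal/mol to -12.1 kcal/mol and so moves by 0.8 kcal/mol. Among 461 counted pairs that 357 reactions of the class form, the median size of a barrier's move is 14.1 kcal/mol, that of a gap's move 0.3 kcal/mol; 0.8 kcal/mol or less holds for eight of ten gaps; counted over the 338 pairs whose gap is called in electronic energy: the same order in free energy in 325, the other order in none, too close to call in 13; this pair is among those counted. For a further pair of this class, the gap in free energy is usually found within 0.8 kcal/mol of the gap in electronic energy; against a gap's 0.3 kcal/mol, a barrier's own median move is 14.1 kcal/mol: twice as much or more; what is counted is how the change of the kind of energy carries through a pair, not the error of the harmonic treatment. Here the gap moves by 0.8 kcal/mol and so lies within the 0.8 kcal/mol that eight of ten keep; and the order stands: the lower barrier is the fluoro member's in electronic energy and in free energy.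

How often such an estimate holds was counted on some computed cases of the class; for further cases it may hold less often.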